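`CO[C:2](=[CH2:9])[O:1][CH2:7][C:3](C(=O)N(C)C)=[CH2:6]>>CO[C:2]([CH2:9][CH2:6][C:3](C(=O)N(C)C)=[CH2:7])=[O:1]`

`COC(=O)C[C:3](=[CH2:6])[CH2:7][O:1][C:2](OC)=[CH2:9]>>COC(=O)C[C:3]([CH2:6][CH2:9][C:2](OC)=[O:1])=[CH2:7]`

Taken from left to right as drawn, the one reaction is a Claisen-type [3,3]-sigmatropic rearrangement of an allyl vinyl or allyl aryl ether, sulfide or amine and so is the other.

Both the dimethylcarbamoyl member and the (methoxycarbonyl)methyl member are built on one chain of six atoms, linked in the order C9, C2, O1, C7, C3, C6, with a methoxy group on C2. On the left-hand side of each stands an ether: O1 bridges two parts, C2 with C9 on one side and C7 with C3 and C6 on the other. On the right-hand side stands a methyl ester, with O1 as the carbonyl oxygen on C2, C9 and C6 as a chain between C2 and C3, and C7 as a terminal methylene on C3. The right-hand side has the new bond C9-C6, and O1-C7 is gone. C2-O1 and C7-C3 each rise to a double bond, while C9-C2 and C3-C6 each drop to a single bond.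

The one group that differs sits on C3, an atom whose bonds change, and it sits there on both sides of each reaction. In the dimethylcarbamoyl member, a carbonyl carbon bearing a dimethylamino group is bonded straight to C3. In the (methoxycarbonyl)methyl member, a methylene stands between C3 and the carbonyl of a second methyl ester.

Gas phase and electronic energy are common to the four reaction energies; reaction energies are ranked with their signs, the more negative being the lower, and not ranked at 1.0 kcal/mol or less apart; at neither level is a structure relaxed again: reactants and products stand as optimised at B3LYP-D3(BJ)/def2-SVP; a reaction energy is, for both members, the difference between the reactant and the product, each at its lowest located minimum, left-hand side subtracted from right-hand side.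

The reaction energies at B3LYP-D3(BJ)/def2-SVP are -38.2 kcal/mol (the dimethylcarbamoyl member) and -35.6 kcal/mol (the (methoxycarbonyl)methyl member): a difference of 2.6 kcal/mol, and the dimethylcarbamoyl member lies lower.

The dimethylcarbamoyl member has a reaction energy of -39.1 kcal/mol at ωB97M-V/def2-TZVP, the (methoxycarbonyl)methyl member one of -36.8 kcal/mol; the dimethylcarbamoyl member's reaction energy is the lower of the two, by 2.3 kcal/mol.

Run the (methoxycarbonyl)methyl member's reaction forwards and the dimethylcarbamoyl member's backwards, on paper: the energy of that exchange is the (methoxycarbonyl)methyl member's reaction energy less the dimethylcarbamoyl member's.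

The step from B3LYP-D3(BJ)/def2-SVP to ωB97M-V/def2-TZVP changes the reaction energy of the dimethylcarbamoyl member by -0.9 kcal/mol and that of the (methoxycarbonyl)methyl member by -1.2 kcal/mol; that takes the difference from +2.6 kcal/mol to +2.3 kcal/mol: a change of 0.3 kcal/mol.

The count for this class covers 1,459 pairs built from 1,490 reactions: by size, reaction energies shift by 1.1 kcal/mol in the median and differences change by 0.7 kcal/mol; eight in ten differences change by no more than 1.5 kcal/mol; a lower member can be named at B3LYP-D3(BJ)/def2-SVP in 1,071 pairs: at ωB97M-V/def2-TZVP the same member is lower in 929, the other in 1, and the call is too close in 141; this pair is part of that count.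

For one more pair from the class, the difference at B3LYP-D3(BJ)/def2-SVP is kept as the estimate at ωB97M-V/def2-TZVP, with 1.5 kcal/mol either way covering eight cases out of ten; the ranking is kept in 929 of 1,071 ranked pairs; single reaction energies are shifted more, but less than twice as much: 1.1 kcal/mol against 0.7 kcal/mol in the median; what is measured is the change of level, not the error of either level.

For this pair the rule is off by 0.3 kcal/mol, a miss within the 1.5 kcal/mol that covers eight pairs in ten; the ranking is the same both times: the dimethylcarbamoyl member lies lower at B3LYP-D3(BJ)/def2-SVP and at ωB97M-V/def2-TZVP.

How often such an estimate holds was counted on some computed cases of the class; for further cases it may hold less often.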